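`C/[N+:9]([CH2-:8])=[CH:3]\C#N.CO[C:2](C)=[CH2:1]`

Notes to self, reading the drawing. The groups at the reacting atoms: a cyano group and one hydrogen on C3, a methyl on N9, two hydrogens on C8, a methoxy group and a methyl on C2, and two hydrogens on C1. The reaction as drawn: `C/[N+:9]([CH2-:8])=[CH:3]\C#N.CO[C:2](C)=[CH2:1]>>CO[C@@:2]1(C)[CH2:8][N:9](C)[C@H:3](C#N)[CH2:1]1`. As drawn, from left to right, this step is a 1,3-dipolar cycloaddition of an azomethine ylide to an alkene.

The ylide `[CH2-:8]/[N+:9](C)=[CH:3]/C#N` is a three-atom unit, C8, N9 and C3. C8 carries the formal negative charge, N9 carries the formal positive charge, and N9 is double-bonded to C3. The alkene `[CH2:1]=[C:2](C)OC` has its double bond between C1, the methylene end, and C2, the carbon bonded to the methoxy oxygen. Two bonds form: C3-C1 joins the cyano-bearing end of the ylide to the methylene end of the alkene, and C8-C2 joins the other end of the ylide to the substituted alkene carbon. C1-C2 drops to a single bond. The carbon-nitrogen double bond of the ylide becomes a single bond, and both formal charges disappear. New in the product `CO[C@:2]1(C)[CH2:1][C@@H:3](C#N)[N:9](C)[CH2:8]1` is a five-membered ring made of C2, C8, N9, C3 and C1. C2 and C3 are stereocentres in the drawn product.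

Measured from the separated molecules, the two barriers share one level, B3LYP-D3(BJ)/def2-SVP, which also gave geometries and harmonic frequencies; each gas counts as ideal, 1 atm, 298.15 K; in this class two molecules meet at the saddle point. A free energy of activation holds more than the electronic barrier: the changes in zero-point energy and thermal enthalpy, and the entropy change times minus the temperature. This step has an electronic barrier of 7.5 kcal/mol; in free energy it stands at 21.1 kcal/mol: a correction of +13.6 kcal/mol. Taken alone the entropy term amounts to +13.0 kcal/mol; joining two freely moving molecules into one unit at the saddle point trades translation and rotation for vibration. Counted over 62 of the class's steps, the correction has a median of +14.4 kcal/mol; the middle four fifths reach from +13.5 kcal/mol to +15.2 kcal/mol; the step told here lies inside that range. A margin of 0.9 kcal/mol around the electronic barrier plus 14.4 kcal/mol took in at least four in five of these steps: keep it for a further step. Here: 7.5 kcal/mol plus 14.4 kcal/mol makes 21.9 kcal/mol, against 21.1 kcal/mol computed: 0.8 kcal/mol apart, inside the margin.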